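`C=[C:9]([O:5]C)[C@H:4](N)[O:1]C`

C4 carries an amino group, a hydrogen and a methoxy group through O1, and its neighbour C9 carries a methoxy group through O5 and a methylene end on a double bond: `C=[C:9]([O:5]C)[C@H:4](N)[O:1]C>>C=[C:9]([O:1]C)[C@@H:4](N)[O:5]C`. Reading the two sides against each other, the two methoxy groups trade places. C4-O1 breaks and C9-O5 breaks, while C4-O5 forms and C9-O1 forms. The carbon-carbon bond joining C4 and C9 stays, and so does the double bond to the methylene end. The reacting atoms make a ring of four atoms at the transition state.

The forecaster reasoned that reactant and product differ only in the configuration at C4. It concluded that the exchange should be degenerate. It pictured both oxygens bridging C4 and C9 in a symmetric transition state. The forecaster expected C9-O1 and C9-O5 to have the same length, stretched beyond a normal carbon-oxygen single bond because each oxygen would be shared between two carbons. Neither bond should stand ahead of the other, it reasoned. For the height of the climb, the forecaster thought the lone pair of the amino group should help as O1 departs. It argued that the methoxy oxygens should bridge well, since their lone pairs could bind two carbons. It still expected the swap of two heavy groups to demand a great deal of bond reorganisation.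

Now to the saddle point itself: how long are the four bonds there? The optimised structure has 2.07 Å for C4-O5 and 1.88 Å for C9-O1 and 2.07 Å for C4-O1 and 1.88 Å for C9-O5 at the transition state. The forecast of 2.00 Å for C9-O1 came out 0.12 Å too long, which counts as a hit. The forecast of 2.00 Å for C9-O5 came out 0.12 Å too long, which counts as a hit.

How far has each bond come? Bond orders are Wiberg bond orders in the IAO basis and charges are IAO charges, at B3LYP-D3(BJ)/def2-SVP. On the C4 side, C4-O1 has covered 78% of the way to its product bond order at the transition state, and C4-O5 has covered 22% of the way to its product bond order. Along the path C4-O5 lags behind C4-O1. On the C9 side, C9-O5 has covered 62% of the way to its product bond order at the transition state, and C9-O1 has covered 38% of the way to its product bond order. The blind forecast that the two bonds would be equally far along at the transition state does not hold: at the transition state, C9-O1 is less advanced than C9-O5. On average the four forming and breaking bonds stand at 50% of their change in bond order at the transition state, and this is a central transition state. The path has a single stage.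

Which atoms do the moving as the molecule crosses the top? The crossing comes with a single imaginary frequency of 792i cm-1. Of the stretching of the four forming and breaking bonds in the imaginary mode, C9-O1 makes up 42%, and of the stretching of the four forming and breaking bonds in the imaginary mode, C4-O5 makes up 8%.

That leaves the height of the climb and where the step ends. Energies are given in electronic energy at ωB97M-V/def2-TZVP//B3LYP-D3(BJ)/def2-SVP in the gas phase, unless something else is named, and a barrier is counted from the minimum at the reactant end of the path. The calculation gives a barrier of 94.8 kcal/mol in electronic energy above the minimum at the reactant end of the path at ωB97M-V/def2-TZVP//B3LYP-D3(BJ)/def2-SVP in the gas phase. The far side of the path comes with a reaction energy of 0.0 kcal/mol in electronic energy between the minima at the two ends of the path at ωB97M-V/def2-TZVP//B3LYP-D3(BJ)/def2-SVP in the gas phase. The blind forecast of 42.0 kcal/mol for the barrier in electronic energy above the minimum at the reactant end of the path at ωB97M-V/def2-TZVP//B3LYP-D3(BJ)/def2-SVP in the gas phase came out 52.8 kcal/mol too low.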